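`Cc1ccc([C:1](=[CH2:8])[CH2:5][O:3][C:9](C)=[S:2])cc1`

Six atoms make up the ring in which the bonds change, S2, C9, O3, C5, C1 and C8, and the reaction as drawn is `Cc1ccc([C:1](=[CH2:8])[CH2:5][O:3][C:9](C)=[S:2])cc1>>Cc1ccc([C:1]([CH2:8][S:2][C:9](C)=[O:3])=[CH2:5])cc1`. The starting molecule is a thionoacetate ester of an allylic alcohol. Its thiocarbonyl carbon C9 carries a methyl group, a double bond to the sulfur S2 and a single bond to the oxygen O3. From O3 the chain runs to the methylene carbon C5 and on to C1, the middle carbon of the allyl part. C1 carries a para-methylphenyl ring and a double bond to the terminal methylene carbon C8. The sulfur reaches across to the far end of the allyl part: S2-C8 forms while O3-C5 breaks. At the ester carbon, C9-O3 rises to a double bond and S2-C9 drops to a single bond. Along the allyl part, C1-C8 drops to a single bond and C5-C1 rises to a double bond. The product is a thioester: C8 now bears the sulfur, C9 bears a carbonyl oxygen, and C5 is the new terminal methylene of the alkene.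

Of this reaction's class 34 reactions are computed by us and summarised on a card (the numbers of one class's reactions, counted together); each is, as drawn, a [3,3] rearrangement of an O-allylic thiono compound to the S-allylic thiolo compound, drawn as one step; without exception they start from an O-allylic S-methyl xanthate, N,N-dimethylthionocarbamate, O-methyl thionocarbonate or thionoacetate whose allyl part bears one group, an aromatic ring, on the middle carbon, an O-allyl S-aryl xanthate, or an O-allyl thionoester with an aromatic ring on the thiocarbonyl carbon; of each the card counts the path that passes through a chair-shaped saddle point. The setting: electronic energy, ωB97M-V/def2-TZVP//B3LYP-D3(BJ)/def2-SVP, the gas phase; a barrier is measured from the minimum at the reactant end of the path. The card's barriers: median 24.4 kcal/mol; eight in ten from 20.8 kcal/mol to 32.6 kcal/mol. The card checks itself: one member is left out and estimated by the median of the rest, and so each in turn; the mean miss is 3.7 kcal/mol, and 47% of the members are met within two kcal/mol. For this reaction, left out of the count, the card says 24.0 kcal/mol. The calculation on this reaction itself puts the barrier at 32.7 kcal/mol. The range of eight in ten of the card's barriers has this one at its upper edge, within 0.1 kcal/mol of that end. 8.7 kcal/mol too low: so the estimate came out, a miss larger than the card's mean error of 3.7 kcal/mol. At the saddle point, S2-C8 spans 2.55 Å to 2.68 Å over the card's middle eight tenths, is estimated at 2.59 Å and calculated at 2.59 Å; O3-C5 spans 1.88 Å to 1.92 Å over the card's middle eight tenths, is estimated at 1.91 Å and calculated at 1.89 Å.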